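`NC(=O)[CH:3]=[CH2:5].O=[N+]([O-])c1cccc([C:10](=[O:4])[O:9][OH:2])c1>>NC(=O)[C@H:3]1[CH2:5][O:2]1.O=[N+]([O-])c1cccc([C:10]([OH:4])=[O:9])c1`

`FC(F)(F)[CH:3]=[CH2:5].O=[N+]([O-])c1cccc([C:10](=[O:4])[O:9][OH:2])c1>>FC(F)(F)[C@H:3]1[CH2:5][O:2]1.O=[N+]([O-])c1cccc([C:10]([OH:4])=[O:9])c1`

The two reactions shown share their class: either one, taken from left to right as drawn, is an epoxidation of an alkene by a peracid (the Prilezhaev reaction).

Both reactions have the same peracid on the left-hand side and the same carboxylic acid on the right-hand side. In the peracid, a benzene ring bearing a nitro group carries C10; C10 holds O4 by a double bond and O9 by a single bond, O9 is bonded to O2, and O2 to H2. The other molecule on the left-hand side of each reaction is an alkene whose double bond joins C3 to the methylene end C5. The other molecule on the right-hand side is an epoxide. That epoxide is a three-membered ring of two carbons and one oxygen. Three bonds stand on the right-hand side that the left-hand side lacks: C5-O2 and C3-O2, which close the ring, and H2-O4, which completes the hydroxyl group of the acid. Two are gone: O2-H2 and O2-O9. C5-C3 drops to a single bond, C10-O4 drops to a single bond, and O9-C10 rises to a double bond. The one group that is changed stands on C3: a carbamoyl group in the carbamoyl member, a trifluoromethyl group in the trifluoromethyl member. On the left-hand side it stands on an alkene carbon, on the right-hand side on a ring carbon of the epoxide: on each side, directly on an atom whose bonds change.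

Neither the kind of energy nor the medium changes: each number is an electronic reaction energy in the gas phase; at neither level is a structure relaxed again: reactants and products stand as optimised at B3LYP-D3(BJ)/def2-SVP; which member has the lower, that is the more negative, reaction energy is said only for differences above 1.0 kcal/mol; either member's reaction energy is a difference between the separate, relaxed molecules of the two sides: right-hand side less left-hand side.

The carbamoyl member has a reaction energy of -50.0 kcal/mol at B3LYP/def2-SVP, the trifluoromethyl member one of -48.5 kcal/mol: a difference of 1.5 kcal/mol, and the carbamoyl member lies lower.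

The reaction energies at B3LYP-D3(BJ)/def2-SVP are -50.0 kcal/mol (the carbamoyl member) and -48.3 kcal/mol (the trifluoromethyl member), so that the carbamoyl member lies 1.7 kcal/mol lower.

Run the trifluoromethyl member's reaction forwards and the carbamoyl member's backwards, on paper: the energy of that exchange is the trifluoromethyl member's reaction energy less the carbamoyl member's.

The shifts from B3LYP/def2-SVP to B3LYP-D3(BJ)/def2-SVP are 0.0 kcal/mol (the carbamoyl member) and +0.2 kcal/mol (the trifluoromethyl member); with its sign, the difference is +1.5 kcal/mol before and +1.7 kcal/mol after the change, 0.2 kcal/mol apart.

In this class, where 570 pairs of 412 reactions are counted, a pair's difference changes by a median of 0.1 kcal/mol, against 0.1 kcal/mol for a reaction energy alone, both as sizes; in eight pairs out of ten the change is 0.2 kcal/mol or less; a lower member can be named at B3LYP/def2-SVP in 315 pairs: at B3LYP-D3(BJ)/def2-SVP the same member is lower in 309, the other in none, and the call is too close in 6; this pair is part of that count.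

For one more pair from the class, take the difference as it stands at B3LYP/def2-SVP and use that value at B3LYP-D3(BJ)/def2-SVP: eight pairs out of ten stay within 0.2 kcal/mol; the lower member stays the lower in 309 of 315 pairs that can be ranked; in this class one reaction energy alone shifts no more than a difference changes: 0.1 kcal/mol against 0.1 kcal/mol in the median; the accuracy of either level is not what these counts test.

In this pair the difference changes by 0.2 kcal/mol, within the rule's 0.2 kcal/mol; and the carbamoyl member keeps the lower reaction energy from B3LYP/def2-SVP to B3LYP-D3(BJ)/def2-SVP.

How often such an estimate holds was counted on some computed cases of the class; for further cases it may hold less often.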